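When the group on the six-membered ring of this carboxylate is exchanged, what moves along with the barrier to losing carbon dioxide?

The tert-butyl reaction, as drawn, opens the case: `CC(C)(C)c1cc[c:9]2c(c1)[c:7]([C:3](=[O:1])[O-:4])[n:8][o:10]2>>CC(C)(C)c1cc[c:9]([O-:10])c([C:7]#[N:8])c1.[C:3](=[O:1])=[O:4]`. The reactant `CC(C)(C)c1cc[c:9]2[o:10][n:8][c:7]([C:3](=[O:1])[O-:4])c2c1` is a fused pair of rings, a five-membered ring sharing one edge with a six-membered ring of carbon atoms. The five-membered ring holds a nitrogen and an oxygen next to each other, and its one carbon outside the fusion carries the carboxylate group. In labels, that ring runs through C7, N8, O10, C9 and an unlabelled fusion carbon, and the carboxylate carbon C3 is attached to C7.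

Two bonds break in the drawing, C3-C7 and N8-O10. Loss of C3-C7 frees C3 with O1 and O4 as carbon dioxide, `[O:1]=[C:3]=[O:4]`, and O4-C3 rises to a double bond on the way. Loss of N8-O10 opens the ring. C7 and N8 stay bonded and end as the cyano group of `CC(C)(C)c1cc[c:9]([O-:10])c([C:7]#[N:8])c1`, on the carbon next to C9, while O10 stays on C9 and now bears the negative charge that the carboxylate carried at the start. No new bond between separate atoms appears in the drawing.

The four members share all of this, with the same atom labels, and differ in one place. The trifluoromethyl reactant is `[O:1]=[C:3]([O-:4])[c:7]1[n:8][o:10][c:9]2ccc(C(F)(F)F)cc12`, the trifluoromethoxy reactant is `[O:1]=[C:3]([O-:4])[c:7]1[n:8][o:10][c:9]2ccc(OC(F)(F)F)cc12`, and the fluoro reactant is `[O:1]=[C:3]([O-:4])[c:7]1[n:8][o:10][c:9]2ccc(F)cc12`. In each, the varied group stands on the six-membered ring, para to C9 and meta to the ring carbon that bears C7. It is bonded to none of the labelled atoms.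

As drawn, the members group by the atom that joins the group to the ring. The tert-butyl and trifluoromethyl groups join through carbon, and that carbon carries three methyl groups in one and three fluorine atoms in the other. The trifluoromethoxy group joins through oxygen, with the three fluorine atoms on the carbon beyond it. The fluoro group is a single fluorine atom on the ring itself. Counted another way, three members carry fluorine and the tert-butyl member carries none.

How high is the barrier in each member, and which other quantity changes along with it?

What follows is electronic energy at ωB97M-V/def2-TZVP on geometries from B3LYP-D3(BJ)/ma-def2-SVP (with p functions on hydrogen) in a conductor-like polarizable continuum model of acetonitrile wherever nothing else is named, with each barrier counted from the minimum at the reactant end of the path; the geometries were optimised in that medium too.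

For the two members joined through carbon, the calculation finds that the barrier in electronic energy above the minimum at the reactant end of the path at ωB97M-V/def2-TZVP//B3LYP-D3(BJ)/ma-def2-SVP (with p functions on hydrogen) in a conductor-like polarizable continuum model of acetonitrile for the tert-butyl member, 29.0 kcal/mol, is higher than that for the trifluoromethyl member, 26.6 kcal/mol. For the two members joined through oxygen and through fluorine, the calculation has it that the barrier in electronic energy above the minimum at the reactant end of the path at ωB97M-V/def2-TZVP//B3LYP-D3(BJ)/ma-def2-SVP (with p functions on hydrogen) in a conductor-like polarizable continuum model of acetonitrile for the trifluoromethoxy member, 28.0 kcal/mol, is lower than that for the fluoro member, 29.5 kcal/mol. The four computed values span a range of 2.9 kcal/mol between the lowest and the highest value of the barrier in electronic energy above the minimum at the reactant end of the path at ωB97M-V/def2-TZVP//B3LYP-D3(BJ)/ma-def2-SVP (with p functions on hydrogen) in a conductor-like polarizable continuum model of acetonitrile in the series.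

A barrier is one number at one point of the path. The structures offer several other quantities to set beside it: the two breaking bonds, how evenly they change, and the energy of the whole reaction. Each can be taken in turn.

By bond order is meant the Wiberg bond order in the IAO basis, at B3LYP-D3(BJ)/ma-def2-SVP (with p functions on hydrogen).

Where on the path does the saddle point stand? The transition state is central in all four members.

Next come the lengths of the two breaking bonds. The optimised structures have 1.81 Å for C3-C7 and 2.14 Å for N8-O10 at the transition state of the tert-butyl member and 1.79 Å for C3-C7 and 2.09 Å for N8-O10 at the transition state of the trifluoromethyl member. Beside these stand 1.80 Å for C3-C7 and 2.10 Å for N8-O10 at the transition state of the trifluoromethoxy member and 1.81 Å for C3-C7 and 2.11 Å for N8-O10 at the transition state of the fluoro member.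

Which of the two bonds has come further? At the transition state of the tert-butyl member, N8-O10 is further along than C3-C7, and N8-O10 is further along than C3-C7 at the transition state of the trifluoromethyl member. At the transition state of the trifluoromethoxy member, N8-O10 is further along than C3-C7, and at the transition state of the fluoro member, N8-O10 is further along than C3-C7.

What share of the change has been made by that point? The two breaking bonds have made 57% of their change in bond order on average at the transition state of the tert-butyl member, and the two breaking bonds have made 55% of their change in bond order on average at the transition state of the trifluoromethyl member. In the same way, the two breaking bonds have made 56% of their change in bond order on average at the transition state of the trifluoromethoxy member, and the two breaking bonds have made 57% of their change in bond order on average at the transition state of the fluoro member.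

And how evenly do the two bonds change? The calculation assigns a synchronicity of 0.80 at the transition state of the tert-butyl member and a synchronicity of 0.80 at the transition state of the trifluoromethyl member. The other two members have a synchronicity of 0.81 at the transition state of the trifluoromethoxy member and a synchronicity of 0.82 at the transition state of the fluoro member.

The remaining quantity belongs to the two ends of the path, the reactant on one side and the pair of products on the other.

In rising order of the reaction energy in electronic energy between the minima at the two ends of the path at ωB97M-V/def2-TZVP//B3LYP-D3(BJ)/ma-def2-SVP (with p functions on hydrogen) in a conductor-like polarizable continuum model of acetonitrile: the trifluoromethyl member, -27.7 kcal/mol; the trifluoromethoxy member, -25.5 kcal/mol, and the tert-butyl member, -25.0 kcal/mol, about the same; the fluoro member, -23.1 kcal/mol.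

Does the reaction energy go along with the barrier here?

Among the four members, in every pair that differs in both, the lower barrier in electronic energy above the minimum at the reactant end of the path at ωB97M-V/def2-TZVP//B3LYP-D3(BJ)/ma-def2-SVP (with p functions on hydrogen) in a conductor-like polarizable continuum model of acetonitrile goes with the lower reaction energy between the minima at the two ends of the path.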